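`C[C:9](C)=[S+:2][O-:4].Fc1cc(F)cc([C:1]#[CH:6])c1`

Two methyl groups sit on C9 of `C[C:9](C)=[S+:2][O-:4]`. C9 is joined to S2, and S2 carries O4; as drawn, S2 bears a formal positive charge and O4 a formal negative charge. The second molecule, `[CH:6]#[C:1]c1cc(F)cc(F)c1`, is a terminal alkyne: C6 carries a hydrogen, and C1 carries the difluorophenyl ring. The chain C9, S2, O4 thus has two ends, one carbon with its two methyl groups and one bare oxygen. The alkyne also has two ends, and each end of the chain can in principle bond to either of them.

That is the fork. On the substituted carbon at oxygen path, `C[C:9](C)=[S+:2][O-:4].Fc1cc(F)cc([C:1]#[CH:6])c1>>C[C:9]1(C)[S:2][O:4][C:1](c2cc(F)cc(F)c2)=[CH:6]1`, the new bonds are C9-C6 and O4-C1. On the substituted carbon at carbon path, `C[C:9](C)=[S+:2][O-:4].Fc1cc(F)cc([C:1]#[CH:6])c1>>C[C:9]1(C)[S:2][O:4][CH:6]=[C:1]1c1cc(F)cc(F)c1`, the new bonds are C9-C1 and O4-C6. In each case two bonds form, and the product as drawn has a ring of five atoms holding C9, S2, O4 and both alkyne carbons. C9-S2 drops to a single bond, and the triple bond C1-C6 is drawn as a double bond on the product side. The two products differ in where the difluorophenyl ring stands: on the ring carbon next to O4 in `C[C:9]1(C)[CH:6]=[C:1](c2cc(F)cc(F)c2)[O:4][S:2]1`, and on the ring carbon next to C9 in `CC1(C)SOC=C1c1cc(F)cc(F)c1`.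

From the structures alone, the forecaster reasoned that C9 would attack the exposed terminal carbon C6. The forecaster thought that C1 would then carry a growing positive charge with help from the ring. O4 would close onto that carbon. The forecaster also reasoned that the two methyl groups on C9 would press against the difluorophenyl ring if C1 came toward C9. A C1 placed next to the small oxygen end should avoid that contact. The forecaster expected that the two arguments would reinforce each other. The forecaster expected that the substituted carbon at oxygen path would have the lower barrier.

Unless something else is named, an energy here is an electronic energy at ωB97M-V/def2-TZVP on geometries from B3LYP-D3(BJ)/def2-SVP in the gas phase, and a barrier is counted from the separated molecules. Now the barriers. The blind forecast that the substituted carbon at oxygen path would have the lower barrier does not hold: the barrier in electronic energy above the separated molecules at ωB97M-V/def2-TZVP//B3LYP-D3(BJ)/def2-SVP in the gas phase on the substituted carbon at carbon path, 22.8 kcal/mol, and that on the substituted carbon at oxygen path, 23.2 kcal/mol, are about the same.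

Each barrier belongs to a saddle point, and in each the reacting atoms form a ring of five atoms. Bond orders are Wiberg bond orders in the IAO basis, at B3LYP-D3(BJ)/def2-SVP. How far have the two new bonds come at each saddle point?

Take the substituted carbon at oxygen path. Its saddle point shows lengths of 2.07 Å for C9-C6 and 2.44 Å for O4-C1 at the transition state of the substituted carbon at oxygen path. C9-C6 has made 42% of its change in bond order, and O4-C1 has made 18% of its change in bond order. Between this pair of bonds, at the transition state of the substituted carbon at oxygen path, O4-C1 is less advanced than C9-C6.

Now the substituted carbon at carbon path. Its saddle point shows lengths of 2.51 Å for C9-C1 and 1.87 Å for O4-C6 at the transition state of the substituted carbon at carbon path. C9-C1 has made 24% of its change in bond order, and O4-C6 has made 40% of its change in bond order.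

The transition state is early in both paths.

Turning to the gap between the barriers, the barrier in electronic energy above the separated molecules at ωB97M-V/def2-TZVP//B3LYP-D3(BJ)/def2-SVP in the gas phase of the substituted carbon at oxygen path and that of the substituted carbon at carbon path lie 0.4 kcal/mol apart, which counts as about the same. The substituted carbon at carbon path and the substituted carbon at oxygen path lie too close to name a winner.

The products of the two paths come next: the reaction energy in electronic energy between the separate, relaxed molecules of the two sides at ωB97M-V/def2-TZVP//B3LYP-D3(BJ)/def2-SVP in the gas phase on the substituted carbon at carbon path, -45.9 kcal/mol, is higher than that on the substituted carbon at oxygen path, -49.1 kcal/mol. A second pair of barriers remains to be set beside these: the barrier in electronic energy above the separated molecules at B3LYP-D3(BJ)/def2-SVP in the gas phase on the substituted carbon at carbon path, 11.4 kcal/mol, is lower than that on the substituted carbon at oxygen path, 12.9 kcal/mol.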